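The forecaster could see the two drawn structures, the bonds that change, and the method and medium of the calculation; no energy, no length and no bond order was available to it. The open-chain reactant `O=[N+]([O-])/[C:3](=[CH:5]/[CH:6]=[CH2:8])[CH:2]=[CH2:4]` is a chain of six carbon atoms with three double bonds, and a nitro group stands on C3. The product `O=[N+]([O-])[C:3]1=[CH:2][CH2:4][CH2:8][CH:6]=[CH:5]1` is a six-membered ring that still carries the nitro group on C3. The two methylene ends of the chain are C4 and C8. Between them C8-C4 forms, and this is the only new bond. No bond of the chain is cut. In the drawing, C6-C5 rises to a double bond, and C3-C2 rises to a double bond. C8-C6 drops to a single bond, C5-C3 drops to a single bond, and C2-C4 drops to a single bond.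

The forecaster reasoned that the closure would be a pericyclic reorganisation of six electrons along the chain. It reasoned that the cost would be that of twisting the conjugated chain until its two ends overlap, and that some delocalisation would be given up on the way. The forecaster thought the nitro group would stabilise the open chain somewhat, so the twisting should cost a little extra. The forecaster argued that the cyclic array at the saddle point would respond weakly to a group at an internal carbon. The barrier was therefore expected to lie near that of the unsubstituted chain, shaded upward. For the new bond, the forecaster pictured a contact that would be shorter than a mere touching of the two ends yet longer than a finished single bond. The forecaster judged that the shifting double bonds would stand midway between their two drawn positions, so the saddle point should be central.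

The question of the climb comes next, and for it a convention is needed: energies are given in electronic energy at ωB97M-V/def2-TZVP//B3LYP-D3(BJ)/def2-SVP in the gas phase, unless something else is named, and a barrier is counted from the minimum at the reactant end of the path. The ring closure comes out with a barrier of 22.0 kcal/mol in electronic energy above the minimum at the reactant end of the path at ωB97M-V/def2-TZVP//B3LYP-D3(BJ)/def2-SVP in the gas phase. On this height, the blind forecast of 31.0 kcal/mol for the barrier in electronic energy above the minimum at the reactant end of the path at ωB97M-V/def2-TZVP//B3LYP-D3(BJ)/def2-SVP in the gas phase lies 9.0 kcal/mol over the calculated value. Between the two end minima the calculation finds a -27.7 kcal/mol reaction energy in electronic energy between the minima at the two ends of the path at ωB97M-V/def2-TZVP//B3LYP-D3(BJ)/def2-SVP in the gas phase. According to the computed path, the path has a single stage.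

The geometry of the new bond follows. The optimised saddle point has a C8-C4 distance of 2.28 Å at the transition state, and the closed ring has a C8-C4 distance of 1.54 Å at the product end of the path. The blind forecast of 2.15 Å for C8-C4 at the transition state is 0.13 Å shorter than the calculated value and counts as a hit.

How far the electrons have moved is read from bond orders, where bond orders are Wiberg bond orders in the IAO basis and charges are IAO charges, at B3LYP-D3(BJ)/def2-SVP. The saddle point shows C8-C4 with a bond order of 0.41 at the transition state, and C8-C4 stands at 40% of its change in bond order. The two bonds drawn double in the ring appear as C6-C5 with a bond order of 1.45 and C3-C2 with a bond order of 1.37. The three bonds drawn double in the chain appear as C8-C6 with a bond order of 1.47, C5-C3 with a bond order of 1.38 and C2-C4 with a bond order of 1.49. The methylene ends carry their charges through the climb: there is C8 with a charge of -0.25 e at the reactant end of the path and C8 with a charge of -0.25 e at the transition state. The other end is C4 with a charge of -0.26 e at the reactant end of the path and C4 with a charge of -0.27 e at the transition state. Regarding the place of the saddle point along the path, the blind forecast that the transition state would be central holds: the saddle point is central.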